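What a forecaster had in hand for this case was a short list: the two structures, the bonds that change, the level and the medium. The numbers of the calculation lay outside its view. The step as drawn is `C[CH:3]=[N+:8]=[N-:1].C[C:6](C1CC1)=[CH2:5]>>C[C@H:3]1[N:8]=[N:1][C@@:6](C)(C2CC2)[CH2:5]1`. As drawn, from left to right, this step is a 1,3-dipolar cycloaddition of a diazo compound to an alkene. Partner A is `C[CH:3]=[N+:8]=[N-:1]`, which bears N1, C3 and N8, and partner B is `[CH2:5]=[C:6](C)C1CC1`, which bears C5 and C6.

Read from the drawing alone, partner A has a methyl group on its carbon C3, with N8 in the middle of the chain and N1 at its end. Partner B has a methylene end, C5, joined by its double bond to C6, and C6 bears a methyl group and a cyclopropyl ring. Two bonds form, C3-C5 and N1-C6, and they close a five-membered ring of C3, N8, N1, C6 and C5. The bonds C3-N8 and C5-C6 each drop to a single bond.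

The forecaster reasoned that C3 would be the more nucleophilic end of partner A and that the open methylene end C5 would receive it readily. It expected C3-C5 to be the shorter of the two forming bonds at the transition state. The forecaster argued that N1 would be a weaker donor and that the substituents on C6 would keep N1-C6 long. For the height of the barrier, the forecaster reasoned that the methyl group on C3 and the two substituents on C6 would deactivate both partners. It thought that the cyclopropyl ring would offset part of this by stabilizing positive character at C6. The forecaster concluded that these effects should balance into a single figure for the barrier. The forecaster pictured a central transition state because both forming bonds should still be long while the cyclic arrangement should already be clear.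

The calculation takes up these items in turn. The path has a single stage. At the saddle point the optimised structure has C3-C5 at 2.25 Å at the transition state. The forecast of 2.20 Å for C3-C5 turned out 0.05 Å too short, which counts as a hit. The path ends for this bond with C3-C5 at 1.54 Å at the product end of the path. The second forming bond appears at the saddle point with N1-C6 at 2.33 Å at the transition state. The forecast of 2.55 Å for N1-C6 turned out 0.22 Å too long. Its own end point is N1-C6 at 1.51 Å at the product end of the path.

The energies come next. The level is ωB97M-V/def2-TZVP//B3LYP-D3(BJ)/def2-SVP in the gas phase, the energies are given in electronic energy and a barrier is counted from the separated molecules, unless something else is named. Between the two ends of the step the calculation places a -43.1 kcal/mol reaction energy in electronic energy between the separate, relaxed molecules of the two sides at ωB97M-V/def2-TZVP//B3LYP-D3(BJ)/def2-SVP in the gas phase. The cost of reaching the saddle point can be divided between the two partners and their contact. The 18.2 kcal/mol of electronic energy to distort partner A, the 6.6 kcal/mol of electronic energy to distort partner B and the electronic interaction energy of -13.7 kcal/mol between them add up to the barrier of 11.1 kcal/mol in electronic energy above the separated molecules at B3LYP-D3(BJ)/def2-SVP in the gas phase. The frontier orbitals offer a further comparison of the partners. The gap from the HOMO of partner A to the LUMO of partner B at B3LYP-D3(BJ)/def2-SVP, 6.1 eV, is larger than the gap from the HOMO of partner B to the LUMO of partner A at B3LYP-D3(BJ)/def2-SVP, 5.4 eV. For the climb itself, the calculation arrives at a barrier that comes to 14.8 kcal/mol in electronic energy above the separated molecules at ωB97M-V/def2-TZVP//B3LYP-D3(BJ)/def2-SVP in the gas phase. The blind forecast of 16.5 kcal/mol for the barrier in electronic energy above the separated molecules at ωB97M-V/def2-TZVP//B3LYP-D3(BJ)/def2-SVP in the gas phase turned out 1.7 kcal/mol too high, which counts as a hit.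

There remains the question of how far the reacting atoms have come at the saddle point. By bond order is meant the Wiberg bond order in the IAO basis, by charge the IAO charge, at B3LYP-D3(BJ)/def2-SVP. In the charges, partner A has given up 0.07 e of charge at the transition state, and partner B has taken up 0.07 e of charge at the transition state. The two forming bonds are described by a C3-C5 bond order of 0.34 at the transition state and an N1-C6 bond order of 0.26. Among the bonds that the partners bring with them, the same structure has a C3-N8 bond order of 1.29, a C5-C6 bond order of 1.57 and an N8-N1 bond order of 2.26. C3-C5 has made 35% of its change in bond order, and N1-C6 has made 27% of its change in bond order. On average the two forming bonds stand at 31% of their change in bond order, with a synchronicity of 0.88 at the transition state. The blind forecast that the transition state would be central does not hold: the transition state is early.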